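The forecaster's first thought, on seeing the two structures, was that a carbamoyl group should hop from nitrogen to the neighbouring oxygen. Let me show you what you can read off the drawing yourself. The reactant is `CC(C)(C)[N@@H+:8]([O-:1])[C:6](N)=O`, and the product is `CC(C)(C)[NH:8][O:1][C:6](N)=O`. In the reactant N8 carries a formal positive charge and O1 a formal negative one. In the product neither atom carries a formal charge. Which bonds change? C6-O1 forms and N8-C6 breaks. N8 and O1 are bonded on both sides, so the three reacting atoms make a ring of three atoms at the saddle point.

Now the reasoning of somebody who has only these drawings. The forecaster reasoned that a reactant with separated charges, without a solvent around it, should lie high in energy. It reasoned that the change to a neutral product should therefore release a good deal of energy. The forecaster thought the oxide oxygen would be a good nucleophile, and it thought the carbonyl carbon would be a willing target. The amino group on that carbon was expected to blunt this somewhat. The forecaster judged that the bond from the carbonyl carbon to the cationic nitrogen should be weak and ready to cleave. The main cost, in the forecaster's view, would be the forcing of three atoms into a triangle and some loss of amide conjugation. From an energy-releasing step and a weak breaking bond the forecaster concluded that the transition state should look like the reactant. It expected the new carbon-oxygen contact to be still long there, and it expected the nitrogen-carbon bond to be stretched only a little. The barrier was expected to be the price of the triangle and not of bond breaking.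

What does the saddle point look like? The calculation gives C6-O1 at 1.68 Å and N8-C6 at 1.58 Å at the transition state. Before you ask how far each bond has changed, note that charges are IAO charges and bond orders are Wiberg bond orders in the IAO basis, at B3LYP-D3(BJ)/def2-SVP on the data set's geometries. On the forming bond, C6-O1 stands at 46% of its change in bond order at the transition state. On the breaking bond, N8-C6 stands at 17% of its change in bond order. For the pair, the two forming and breaking bonds have made 31% of their change in bond order on average.

And the energies? A word on conventions: the level is B3LYP-D3/TZVP in the gas phase and the energies are given in electronic energy, unless something else is named; a barrier is counted from the reactant as the data set optimised it on its own. The saddle point and the energies, at B3LYP-D3/TZVP, come from the RGD1 data set, which assigned the saddle point to this reaction with a trained classifier and reports no path followed from it at a DFT level; ours, on the data set's geometries, are the bond orders and charges, at B3LYP-D3(BJ)/def2-SVP. For the climb the calculation gives a barrier in electronic energy at B3LYP-D3/TZVP in the gas phase (above the reactant as the data set optimised it on its own) that comes to 23.5 kcal/mol. Between the two sides it gives a reaction energy of -18.7 kcal/mol in electronic energy at B3LYP-D3/TZVP in the gas phase (between the molecules of the two sides, each as the data set optimised it on its own). For the way back it gives a reverse barrier of 42.2 kcal/mol in electronic energy at B3LYP-D3/TZVP in the gas phase (above the product as the data set optimised it on its own).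

Now you can go through the verdicts one at a time. On the look of the transition state: the blind forecast that the transition state would be early holds: the saddle point is early. On the forming bond: the blind forecast of 1.92 Å for C6-O1 at the transition state came out 0.24 Å too long. On the breaking bond: the forecast of 1.62 Å for N8-C6 came out 0.04 Å too long, which counts as a hit. On the barrier: the blind forecast of 22.0 kcal/mol for the barrier in electronic energy at B3LYP-D3/TZVP in the gas phase (above the reactant as the data set optimised it on its own) came out 1.5 kcal/mol too low, which counts as a hit.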